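`CC[N:4]=[N+:3]=[N-:9].Clc1ccc([C:6]#[CH:5])cc1>>CC[n:4]1[n:3][n:9][cH:5][c:6]1-c1ccc(Cl)cc1`

`C=C[N:4]=[N+:3]=[N-:9].Clc1ccc([C:6]#[CH:5])cc1>>C=C[n:4]1[n:3][n:9][cH:5][c:6]1-c1ccc(Cl)cc1`

The pair shown is made of two reactions of a single class: from left to right as drawn, a 1,3-dipolar cycloaddition of an azide to an alkyne each time.

The same alkyne stands on the left-hand side of the ethyl member and of the vinyl member: a terminal triple bond, with C6 carrying the chlorophenyl ring and C5 carrying hydrogen. Beside it stands an azide, a chain of three nitrogens, N4, N3 and N9, with a formal plus charge on N3 and a formal minus charge on N9. The right-hand side of each reaction is a single molecule built around a ring of five atoms: N4, N3, N9, C5 and C6. That ring holds two links the left-hand side lacks: N4-C6 and N9-C5 are the new bonds. Nothing comes apart, and all the old neighbours stay joined. Gone from the drawing are the triple bond between C6 and C5 and the formal charges on N3 and N9. The one group that is changed is the substituent on N4: ethyl in the ethyl member, vinyl in the vinyl member. On both sides of each reaction it sits directly on N4, an atom whose bonds change, and on the right-hand side that same N4 carries the new bond to C6.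

The level B3LYP-D3(BJ)/def2-SVP and the gas phase are common to the four reaction energies; the four numbers rest on the structures optimised at B3LYP-D3(BJ)/def2-SVP, on which the harmonic frequencies are computed at the same level; both reaction energies are defined alike: the difference between the separate, relaxed molecules of the two sides, with the left-hand side subtracted; two reaction energies within 1.0 kcal/mol of each other are too close to call; otherwise the more negative one is named as the lower; the conditions behind a free energy are an ideal gas at 1 atm for each molecule, and 298.15 K; a product that is one molecule has less free motion than the two reactants had, and only the free energy counts that loss of entropy.

The ethyl member's reaction energy in electronic energy amounts to -73.9 kcal/mol, the vinyl member's to -70.0 kcal/mol; the ethyl member's reaction energy is the lower of the two, by 3.9 kcal/mol.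

In free energy the ethyl member shows a reaction energy of -55.5 kcal/mol, the vinyl member one of -52.3 kcal/mol; the difference comes to 3.2 kcal/mol, and the lower value belongs to the ethyl member.

On paper, the vinyl member's reaction forwards and the ethyl member's backwards add up to an exchange, whose energy is the vinyl member's reaction energy less the ethyl member's.

From electronic energy to free energy, +18.4 kcal/mol is the shift of the ethyl member's reaction energy and +17.7 kcal/mol that of the vinyl member's; with its sign, the difference is +3.9 kcal/mol before and +3.2 kcal/mol after the change, 0.7 kcal/mol apart.

For this class the count runs over 420 pairs, which draw on 327 reactions: this change of the kind of energy shifts a reaction energy by 18.2 kcal/mol and the difference within a pair by 0.4 kcal/mol, median sizes; in eight pairs out of ten the difference changes by at most 0.8 kcal/mol; a lower member is named in electronic energy in 264 pairs; in free energy that member stays lower in 225, gives way in none, and the call is too close in 39; this pair is part of that count.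

Looking ahead to the next pair of this class, take the difference as it stands in electronic energy and use that value in free energy: eight pairs out of ten stay within 0.8 kcal/mol; the lower member stays the lower in 225 of 264 pairs that can be ranked; single reaction energies are shifted at least twice as much, 18.2 kcal/mol against 0.4 kcal/mol in the median; whether the harmonic treatment is right in itself, these counts do not say.

Carried over unchanged, this pair's difference would be off by 0.7 kcal/mol, within the 0.8 kcal/mol allowed; the ethyl member stays the lower member, in electronic energy and in free energy.

How often such an estimate holds was counted on some computed cases of the class; for further cases it may hold less often.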